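Note to self on this step: `O=c1o[cH:7][cH:6][cH:3][cH:4]1.C[Si](C)(C)O[CH:8]=[CH2:1]>>C[Si](C)(C)O[C@@H:8]1[C@@H:7]2OC(=O)[C@@H:4]([CH:3]=[CH:6]2)[CH2:1]1`.

On seeing the two structures, the forecaster reasoned that the pyrone ring would act as the four-carbon part, with C4 and C7 as its ends. It also thought that the vinyl unit would be the two-carbon part, with C1 and C8 as its ends.

As drawn, from left to right, this step is a Diels-Alder reaction of a 2-pyrone with an alkene. Partner A is `O=c1[cH:4][cH:3][cH:6][cH:7]o1`, which bears C3, C4, C6 and C7, and partner B is `[CH2:1]=[CH:8]O[Si](C)(C)C`, which bears C1 and C8.

What the drawing gives for free: two bonds form, C4-C1 and C7-C8. C3-C6 rises to a double bond, while C4-C3, C6-C7 and C1-C8 drop to single bonds. The silyloxy group sits on C8, and C1 is the methylene end. C4 is bonded to the carbonyl carbon of the ring, and C7 is bonded to the ring oxygen.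

The forecaster reasoned that the silyloxy group on C8 would push electron density to C1, and that C1 would be the nucleophilic end of partner B. It mistook C4, next to the carbonyl, for the electron-poor end of partner A, and C7 for the electron-rich one, though in a 2-pyrone it is the other way round. From that mistaken premise, the forecaster concluded that the matched pairing would be C1 with C4. That bond should be the shorter one at the transition state, and C7-C8 should still be long. The forecaster argued that C7-C8 would join two oxygen-bearing, electron-rich carbons and would trail for that reason, but it was mistaken to call them electron-rich, as each is the electron-poorer end of its partner.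

On the look of the transition state, the forecaster judged that it would be central, neither early nor late.

The barrier was a matter of two opposing effects. The forecaster argued that the pyrone ring would have to surrender part of its stabilisation, and that partner B would bring no strongly activating acceptor. It reasoned that the supposed polarity match between C1 and C4 would pull the barrier back down. Counting from the complex of the two partners, the forecaster expected these effects to fix the height of the climb.

On to the path itself. The path runs in one stage. The calculation locates a saddle point with a single imaginary frequency of 542i cm-1. Of the stretching of the two forming bonds in the imaginary mode, C4-C1 makes up 46%.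

The optimised structure has C4-C1 measuring 2.14 Å at the transition state. The forecast of 2.05 Å for C4-C1 was 0.09 Å too short, which counts as a hit. The other forming bond shows C7-C8 measuring 2.21 Å. The forecast of 2.60 Å for C7-C8 was 0.39 Å too long. The path ends with C4-C1 measuring 1.56 Å at the product end of the path and C7-C8 measuring 1.55 Å.

Bond orders come next. The bond orders are of Wiberg's kind, in the IAO basis and the charges are IAO charges, at B3LYP-D3(BJ)/def2-SVP. So how far have the bonds got? The two forming bonds stand at C4-C1 with a bond order of 0.44 at the transition state and C7-C8 with a bond order of 0.37. Inside the ring of partner A there is C3-C6 with a bond order of 1.50, C4-C3 with a bond order of 1.31 and C6-C7 with a bond order of 1.35, and partner B has C1-C8 with a bond order of 1.38. C4-C1 has made 45% of its change in bond order, and C7-C8 has made 39% of its change in bond order. On average the two forming bonds stand at 42% of their change in bond order. The structure has a synchronicity of 0.92 at the transition state. The blind forecast that the transition state would be central holds: the transition state is central.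

Last comes the energy. Unless something else is named, an energy here is an electronic energy at M06-2X/def2-TZVP on geometries from B3LYP-D3(BJ)/def2-SVP in the gas phase, and a barrier is counted from the complex of the two partners. For the whole step, the calculation gives a reaction energy of -19.7 kcal/mol in electronic energy between the minima at the two ends of the path at M06-2X/def2-TZVP//B3LYP-D3(BJ)/def2-SVP in the gas phase. And how high is the climb? In the calculation, the barrier in electronic energy above the complex of the two partners in the gas phase, always with the saddle point and the minima on both sides as optimised at B3LYP-D3(BJ)/def2-SVP, comes to 26.0 kcal/mol at B3LYP-D3(BJ)/def2-SVP, 28.7 kcal/mol at B3LYP-D3(BJ)/def2-TZVP, 29.6 kcal/mol at ωB97M-V/def2-TZVP, 30.5 kcal/mol at ωB97X-D/6-311+G(d,p) and 28.9 kcal/mol at M06-2X/def2-TZVP. The blind forecast of 23.0 kcal/mol for the barrier in electronic energy above the complex of the two partners at M06-2X/def2-TZVP//B3LYP-D3(BJ)/def2-SVP in the gas phase was 5.9 kcal/mol too low.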